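The first reaction is drawn as `C=[CH:3][N:10](N)[CH2:8][N:6](N)N>>N[N:10]=[CH2:8].C=[CH:3][N:6](N)N`, and the second reaction as `CC(N[CH:1]=O)C(C)[NH2:7]>>CC1N[C:1](=O)[NH:7]C1C.[H][H]`. Between the vinyl transfer that cuts a nitrogen chain at its methylene carbon and the ring closure of a formamide that gives off dihydrogen, which barrier stands higher in electronic energy, which in free energy, and by how much does the gap between them change from the one reading to the other?

A careful reader takes neither arrow on trust, and the atoms can be checked one by one. Begin with the first reaction. Its reactant, `C=[CH:3][N:10](N)[CH2:8][N:6](N)N`, has eight heavy atoms: three carbons and five nitrogens. Read from the left, there is a vinyl group whose inner carbon is C3, then N10, which bears an amino group, then the methylene carbon C8, then N6, which bears two amino groups. N6 therefore stands in the middle of a chain of three nitrogens. Now the changes. N10-C3 breaks, and the vinyl group leaves N10. N6-C3 forms, and the same vinyl group now sits on N6. C8-N6 breaks, and the methylene carbon parts from N6. C8-N10 rises to a double bond. One bond forms and two break, and at the transition state the reacting atoms C3, N10, C8 and N6 form a ring of four atoms.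

The valences can be tested atom by atom. N10 starts with bonds to C3, C8 and an amino nitrogen, and ends with a double bond to C8 and a single bond to that amino nitrogen. N6 starts with bonds to C8 and two amino nitrogens, and ends with bonds to C3 and the same two amino nitrogens. At the end stand `N[N:10]=[CH2:8]`, a hydrazone with its double bond between C8 and N10, and `C=[CH:3][N:6](N)N`, with the vinyl group on N6 beside the two amino groups. The hydrogens of this reaction sit on the vinyl carbons, on the methylene carbon and on the three amino groups, and each stays on its atom from start to end.

The second reaction gets the same check. Its reactant, `CC(N[CH:1]=O)C(C)[NH2:7]`, also has eight heavy atoms: five carbons, two nitrogens and one oxygen. Two neighbouring carbons, each with a methyl group, form the chain. One of them bears the amide nitrogen of a formamide, whose formyl carbon is C1, double-bonded to oxygen and bonded to H1. The other bears an amino group, with N7 as its nitrogen and H7 as one of its hydrogens. C1-H1 breaks, and N7-H7 breaks. N7-C1 forms, and H7-H1 forms. Two bonds form and two break, and at the transition state the reacting atoms C1, H1, H7 and N7 form a ring of four atoms.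

Again the atoms can be tested. C1 starts with bonds to H1, oxygen and the amide nitrogen, and ends with N7 in the place of H1. N7 starts with two hydrogens and a chain carbon, and ends with one hydrogen, that chain carbon and C1. At the end stand `CC1N[C:1](=O)[NH:7]C1C`, a cyclic urea, and `[H][H]`, dihydrogen. The ring of the urea has five atoms as drawn: N7, C1, the amide nitrogen and the two chain carbons. The remaining hydrogens sit on the methyl groups, on the chain carbons, on the amide nitrogen and on N7.

Now the two drawings go next to each other. Neither shows a formal charge on any atom, and in each a new bond joins a nitrogen to a carbon. Nitrogen-nitrogen bonds run through the first reaction and through none of the second. A carbonyl group stands in the second reaction and in none of the first. A ring appears at the end of the second reaction, and no species of the first reaction has a ring as drawn. In the first reaction a carbon group changes its nitrogen; in the second reaction two hydrogens leave their atoms and meet.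

As for the pairing, in the second reaction a hydrogen is among the atoms whose bonds form or break, in the first reaction none is; both start from one molecule and end as more than one; the two are paired because their electronic barriers lie within 5.0 kcal/mol, their heavy atoms within three, they share no molecule and are not of one class.

The level is ωB97M-V/def2-TZVP on geometries from B3LYP-D3(BJ)/def2-SVP in the gas phase throughout; each barrier is counted from the minimum at the reactant end of the path. Zero-point and thermal terms come from a frequency calculation at B3LYP-D3(BJ)/def2-SVP, at 298.15 K.

From electronic energy to free energy, the first reaction's barrier in kcal/mol reads 69.4 (electronic energy), 67.7 (zero-point energy added), 67.0 (enthalpy), 69.3 (free energy, harmonic, 1 atm), 68.7 (free energy, low modes after Grimme, 1 M).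

The second reaction's barrier in kcal/mol: electronic energy 73.7; with zero-point energy 68.9; enthalpy 68.0; free energy (harmonic, 1 atm) 70.5; free energy (low modes after Grimme, 1 M) 69.9.

From 1 atm to 1 M neither free-energy barrier moves: in each reaction one species becomes one saddle point. What is left of the last step once the standard state is set aside, -0.6 in the first reaction and -0.6 kcal/mol in the second, is the low modes' treatment after Grimme.

In electronic energy the second reaction's barrier is the higher by 4.3 kcal/mol, in free energy (low modes after Grimme, 1 M) by 1.2 kcal/mol: the gap has shrunk by 3.1 kcal/mol. Zero-point energy gives +3.1, the step to enthalpy +0.2, the step to free energy -0.2 and the last step 0.0 kcal/mol to the first reaction's barrier less the second's; a plus raises the first reaction's barrier against the second's. The largest of the four parts is that of zero-point energy; among pairs of this kind (a hydrogen at the changing bonds in one reaction alone; both from one molecule to more than one) chosen as this one is, computed alike, in which one step leads at all, it is that step in 81 of every 100. Zero-point energy shifts the second reaction's barrier by -4.8 and the first reaction's by -1.7 kcal/mol; the lower of the two steps is the second reaction's.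

C1-H1 is the bond between the formyl carbon and its hydrogen, at the formamide end of the second reaction as drawn. Before anything changes the first reaction has eleven bonds to hydrogen as drawn, the second twelve. Above 2,500 cm-1 the first reaction has eleven modes in the reactant and eleven at the saddle point, the second twelve and ten; in both the first count equals the number of bonds to hydrogen atoms; the second reaction has two such modes fewer at its saddle point and two bonds to hydrogen that break, C1-H1 and N7-H7; the first reaction has none fewer and none that breaks. Of the two zero-point steps the modes above 2,500 cm-1 give -0.7 in the first reaction and -9.2 kcal/mol in the second, the lower in the second reaction; all other modes together give -1.0 in the first and +4.4 kcal/mol in the second. The zero-point step is the lower where a hydrogen is among the atoms whose bonds form or break, as in 82 of 100 pairs of this kind; here every pair of the kind is counted, whichever step leads, and only the two zero-point steps are compared. The modes above 2,500 cm-1 are the stretches of the bonds to hydrogen; in the second reaction the two bonds to hydrogen that break have no such stretch at the saddle point, and these stretches' zero-point energy comes off the barrier; of the gap of 8.5 kcal/mol that the modes above 2,500 cm-1 put between the two zero-point steps, all other modes together close 5.4 kcal/mol again.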